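The bonds to make in `CC[N:1]=[N+:5]=[N-:2].c1coc(C[C:9]#[CH:4])n1>>CC[n:1]1[n:5][n:2][cH:4][c:9]1Cc1ncco1` are N1-C9 and N2-C4, and no bond breaks as drawn. As drawn, from left to right, this step is a 1,3-dipolar cycloaddition of an azide to an alkyne. The azide is ethyl azide, a chain of three nitrogens: N1 carries the ethyl group, N5 in the middle carries the formal positive charge, and N2 at the other end carries the formal negative charge. The alkyne has a terminal carbon, C4, with one hydrogen on it, and an inner carbon, C9, with a methylene group on it. That methylene group links C9 to an oxazole, at the ring carbon between oxygen and nitrogen. N1-N5 and N5-N2 are drawn double in the azide, C9-C4 is drawn triple in the alkyne, and all three are ring bonds in the product. At the saddle point, N1, N5, N2, C4 and C9 form a ring of five atoms. The product is a triazole in which the ethyl group on N1 and the methylene group on C9 stand on neighbouring ring atoms, with the hydrogen on C4. Barriers are told in electronic energy, at B3LYP-D3(BJ)/def2-SVP; nothing was optimised in a solvent model: the gas-phase geometries are kept, and the energy in such a model is computed on them as they are; a barrier is counted from the separated molecules. The barrier of this step is 10.2 kcal/mol in the gas phase, 11.8 kcal/mol in a conductor-like polarizable continuum model of toluene: the change of medium shifts the barrier by +1.6 kcal/mol. Among the steps counted for the class, 486 in all, the shifts centre on a median of +1.1 kcal/mol, with eight of ten inside +0.6 kcal/mol to +1.7 kcal/mol; this step, itself counted, lies within that span. With a further step of the class in view, the barrier in the conductor-like model of toluene is estimated as the one in the gas phase plus 1.1 kcal/mol, in most cases within 0.6 kcal/mol (so far does the span reach from its median); the margin tells how well the one medium's barrier can stand in for the other's, nothing on the continuum model's accuracy; at 0.6 kcal/mol the margin is over half of the median's 1.1 kcal/mol: the rule says which way the barrier shifts rather than how far. Carried out on this step, the rule gives 10.2 kcal/mol plus 1.1 kcal/mol, that is 11.3 kcal/mol, while the conductor-like model of toluene gives 11.8 kcal/mol; the gap, 0.5 kcal/mol, lies inside the margin; with nothing added the gap would be 1.6 kcal/mol.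

How often such an estimate holds was counted on some computed cases of the class; for further cases it may hold less often.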